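The forecaster in this case had a drawing, the list of bonds that change, the level of theory, the medium and the question asked; it had no energy, no distance and no bond order from the calculation. The reaction it was shown is `O=[c:5]1[o:7][n:6][c:2](-[c:3]2cccc(C3OCCO3)c2)[o:8]1>>O=[C:5]=[O:7].c1cc(C2OCCO2)c[c:3]([N:6]=[C:2]=[O:8])c1`. The step drawn here, read from left to right, is a loss of carbon dioxide from a dioxazolone to an isocyanate (the Lossen type).

The molecule on the left holds a five-membered ring with an exocyclic carbonyl group. C5 bears that carbonyl oxygen and is bonded to the ring oxygens O7 and O8, while C2 lies between N6 and O8 and carries the aryl ring through C3. The aryl ring also bears a dioxolane ring at a meta position, and no bond of that ring changes. Comparing the two sides, C3 leaves C2 and binds N6, so C3-N6 forms and C3-C2 breaks. N6-O7 and C5-O8 break in the same step. C5 departs with O7 and its carbonyl oxygen as carbon dioxide, and N6, C2 and O8 stay on the aryl ring as the isocyanate. What the drawing leaves open is the geometry of the transition state and its energy.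

The forecaster reasoned that N6-O7 was the weakest link and should be stretched furthest at the transition state. The aryl shift should trail it, with the new C3-N6 bond only partly formed. The forecaster expected C3-N6 to stay long and short of a full bond. It expected N6-O7 to be clearly broken past its normal length and not yet fully separated. The forecaster concluded that a largely gone N6-O7 bond and a migration still in progress would make the transition state central. On the energy, the forecaster reasoned that the strongly exothermic loss of carbon dioxide should lower the barrier compared with pure bond homolysis. The distortion needed to change these bonds in one step should still cost considerable energy. The forecaster inferred its figure for the barrier from these two opposing effects.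

Turning to the optimised structures, the saddle point carries a single imaginary frequency of 439i cm-1. The migrating carbon finishes with a C3-N6 distance of 1.39 Å at the product end of the path. The saddle point itself has a C3-N6 distance of 2.14 Å at the transition state; the forecast of 2.10 Å for C3-N6 was 0.04 Å too short, which counts as a hit. The ring starts with an N6-O7 distance of 1.41 Å at the reactant end of the path, and the computed saddle point has an N6-O7 distance of 1.94 Å at the transition state. The forecast of 1.90 Å for N6-O7 was 0.04 Å too short, which counts as a hit. Two further bonds complete the set. The ring also has a C5-O8 distance of 1.38 Å at the reactant end of the path, set beside a C5-O8 distance of 2.08 Å at the transition state. The forecast that N6-O7 would be stretched furthest does not hold, as C5-O8 has lengthened more. The link from the ring to the aryl group has a C3-C2 distance of 1.46 Å at the reactant end of the path, set beside a C3-C2 distance of 1.53 Å at the transition state.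

The motion at the saddle point is shared out among these bonds. N6-O7 makes up 42% of the stretching of the four forming and breaking bonds in the imaginary mode, and C5-O8 makes up 36% of the stretching of the four forming and breaking bonds in the imaginary mode. C3-N6 makes up 21% of the stretching of the four forming and breaking bonds in the imaginary mode, and C3-C2 makes up 1% of the stretching of the four forming and breaking bonds in the imaginary mode.

Energies come next. Unless something else is named, an energy here is an electronic energy at ωB97M-V/def2-TZVP on geometries from B3LYP-D3(BJ)/def2-SVP in the gas phase, and a barrier is counted from the reactant at its lowest located minimum. For the overall change, the calculation gives a -38.0 kcal/mol reaction energy in electronic energy between the separate, relaxed molecules of the two sides at ωB97M-V/def2-TZVP//B3LYP-D3(BJ)/def2-SVP in the gas phase. The climb to the saddle point comes out as a barrier in electronic energy above the reactant at its lowest located minimum at ωB97M-V/def2-TZVP//B3LYP-D3(BJ)/def2-SVP in the gas phase that comes to 44.9 kcal/mol. The blind forecast of 36.0 kcal/mol for the barrier in electronic energy above the reactant at its lowest located minimum at ωB97M-V/def2-TZVP//B3LYP-D3(BJ)/def2-SVP in the gas phase was 8.9 kcal/mol too low.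

The remaining question concerns the electronic structure of the saddle point. Charges are IAO charges and bond orders are Wiberg bond orders in the IAO basis, at B3LYP-D3(BJ)/def2-SVP. The bond order of N6-O7 at the transition state, 0.35, is smaller than that of C3-C2, 0.84, and the bond order of N6-O7 at the transition state, 0.35, is larger than that of C5-O8, 0.23. The forming link stands with C3-N6 with a bond order of 0.18 at the transition state. The computed structure also shows C2-O8 with a bond order of 1.48 and O7-C5 with a bond order of 1.66. N6-O7 has made 66% of its change in bond order, and C5-O8 has made 77% of its change in bond order. C3-N6 has made 16% of its change in bond order, and C3-C2 has made 21% of its change in bond order. Along the path the bonds change in one stage. The four forming and breaking bonds have made 45% of their change in bond order on average at the transition state. On the position of the saddle point along the path, the blind forecast that the transition state would be central holds: this is a central transition state.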